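The same two structures start both paths, `Br[C:5]#[N+:4][O-:8]` and `c1cncc([C:6]2=[CH:7]CCC2)c1`, and the paths part over one choice: which end of the double bond meets which end of the three-atom chain. In the first molecule, C5 bears the bromine and is drawn triply bonded to N4, which carries O8. In the second, C6 bears the pyridyl group and C7 a hydrogen, and C6-C7 is the double bond of a five-membered carbocycle.

Path 1 is drawn as `Br[C:5]#[N+:4][O-:8].c1cncc([C:6]2=[CH:7]CCC2)c1>>Br[C:5]1=[N:4][O:8][C@:6]2(c3cccnc3)CCC[C@H:7]12`. Here C5-C7 forms and O8-C6 forms, and the product has O8 on the carbon with the pyridyl group and C5 on the carbon with the hydrogen. Path 2 is drawn as `Br[C:5]#[N+:4][O-:8].c1cncc([C:6]2=[CH:7]CCC2)c1>>Br[C:5]1=[N:4][O:8][C@H:7]2CCC[C@@:6]12c1cccnc1`. Here C5-C6 forms and O8-C7 forms, and the placing is reversed: C5 sits on the carbon with the pyridyl group and O8 on the carbon with the hydrogen. Either way, a new five-membered ring of C5, N4, O8, C6 and C7 closes onto the carbocycle, with C5-N4 drawn double and C6-C7 drawn single in the product.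

Three things stay open. How high is the barrier on each path, counted from a shared zero? How far apart do the two barriers lie? And in what do the two transition states differ?

At each transition state the reacting atoms form a ring of five atoms. In what follows, by bond order is meant the Wiberg bond order in the IAO basis, by charge the IAO charge, at B3LYP-D3(BJ)/def2-SVP. The transition state is early in both paths. Now the two structures side by side. The two paths are about the same in the mean share of their change in bond order that the two forming bonds have made, the charge on C5 and the charge on O8, all at the transition state.

The heights come next. For the energies, unless something else is named, barriers are counted from the separated molecules and given in electronic energy, in the gas phase, at ωB97M-V/def2-TZVP//B3LYP-D3(BJ)/def2-SVP. Set beside one another, the barrier in electronic energy above the separated molecules at ωB97M-V/def2-TZVP//B3LYP-D3(BJ)/def2-SVP in the gas phase on path 2, 8.7 kcal/mol, and that on path 1, 8.0 kcal/mol, are about the same. In the calculation, the barrier in electronic energy above the separated molecules at ωB97M-V/def2-TZVP//B3LYP-D3(BJ)/def2-SVP in the gas phase of path 1 and that of path 2 lie 0.7 kcal/mol apart, which counts as about the same. Path 1 and path 2 lie too close to name a winner.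

What, then, separates the two transition states? One question concerns the two forming bonds: do they keep pace to the same degree on each path? The synchronicity at the transition state of path 2, 0.96, is larger than that at the transition state of path 1, 0.73. A second question concerns C6 and C7, which meet opposite ends of the chain on the two paths: what charge does each carry at the saddle point? Path 1 shows a charge of -0.14 e on C7 at the transition state of path 1 and a charge of 0.03 e on C6. Path 2 shows a charge of -0.09 e on C7 at the transition state of path 2 and a charge of -0.01 e on C6.

The products differ as well, in the placing of O8 and C5 on the carbocycle. How do the two reaction energies compare? The reaction energy in electronic energy between the separate, relaxed molecules of the two sides at ωB97M-V/def2-TZVP//B3LYP-D3(BJ)/def2-SVP in the gas phase on path 2, -58.7 kcal/mol, is higher than that on path 1, -60.5 kcal/mol. A second pair of barriers can be set beside the first pair: the barrier in electronic energy above the separated molecules at B3LYP-D3(BJ)/def2-SVP in the gas phase on path 1, 2.3 kcal/mol, is lower than that on path 2, 3.6 kcal/mol.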